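I begin with what the forecaster had. It could see the structures and the bonds that change. It could see no number from any calculation. I write the step out: `c1ccccc1-n1ncn(c1=O)Cc1nnn(Cc2[c:7](nc3c(cccc3C)c2)[Cl:3])c1.[O-:1][c:9]1ccccc1>>c1ccc[c:9]([O:1][c:7]2c(Cn3nnc(Cn4cnn(-c5ccccc5)c4=O)c3)cc3cccc(C)c3n2)c1.[Cl-:3]`. What happens here is an attack of an anion on a halogen-bearing aromatic carbon.

Now I read the drawing myself. In the substrate, C7 sits in a ring, bonded to a ring nitrogen and to Cl3. The substrate carries further rings on methylene links. In the phenoxide, O1 bears the negative charge and is bonded to C9. C7-O1 forms. C7-Cl3 breaks. Chloride stands on the product side.

Next I follow the forecaster, one point at a time. The forecaster reasoned that the ring nitrogen next to C7 was the one real activating group. It expected phenoxide to give up charge reluctantly, as a weak oxygen nucleophile. It thought the anion would bind against polarised hydrogens of the azole rings and the methylene links. It argued that this binding would have to be given up or reorganised to reach C7. The forecaster judged the barrier from these points.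

Then the geometry. The forecaster reasoned that a weak nucleophile and a ring with one activator would leave C7-O1 substantially formed at the saddle point. It expected that bond to be longer there than in the product. It expected C7-Cl3 to be stretched past its normal length, because chloride loss should follow the buildup of an adduct-like structure.

Now I turn to the calculation. The origin of structures and energies is the neural network potential OrbMol v2. Gas-phase free energy (low modes after Grimme, 1 atm and 298 K) is meant, measured from the complex of the two partners.

I take the whole step first. The step has a -19.1 kcal/mol reaction energy between the minima at either end, the products lying together as one complex. Now the height. I find an 18.4 kcal/mol barrier. The blind guess of 20.5 kcal/mol for the barrier lies 2.1 kcal/mol over the calculated value. The start is one located arrangement of the partners, in one conformer, which need not be the lowest.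

I commit to the bonds next. The charges and the Wiberg bond orders stem from GFN2-xTB. The saddle point shows C7-O1 with a bond order of 0.46 at the saddle point and C7-Cl3 with a bond order of 0.84. Beside them stands C9-O1 with a bond order of 1.22.

Now the lengths, one bond at a time. The product has C7-O1 of length 1.36 Å at the product end. The saddle point has C7-O1 at 1.84 Å at the saddle point. The forecast of 1.82 Å for C7-O1 is 0.02 Å shorter than the calculated value.

I go on to the bond that breaks. The reactant has C7-Cl3 measuring 1.76 Å at the path's start. The saddle point has C7-Cl3 of length 1.83 Å at the saddle. The guess of 2.12 Å for C7-Cl3 is 0.29 Å longer than the calculated value. The potential approximates ωB97M-V/def2-TZVPD. To agree with DFT on steps of this kind, the energy of the saddle point was lowered by three tenths of a kcal/mol.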